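What stands at the reactant end of the path, before any bond has started to change? Two separate molecules, drawn here with their reacting atoms labelled: `[CH:5]#[N+:6][NH-:9].N#C[C:7]1=[CH:2]C(=O)C=CC1=O>>N#C[C@@:7]12C(=O)C=CC(=O)[C@@H:2]1[CH:5]=[N:6][NH:9]2`.

The step drawn here, read from left to right, is a 1,3-dipolar cycloaddition of a nitrile imine to an alkene.

What is the nitrile imine? `[CH:5]#[N+:6][NH-:9]` is a chain of three heavy atoms. C5 carries one hydrogen and is joined by a triple bond to N6, which bears a formal positive charge. N6 is joined by a single bond to N9, which carries one hydrogen and a formal negative charge. Each end of the chain bears a hydrogen and no other group.

What is the alkene? `N#C[C:7]1=[CH:2]C(=O)C=CC1=O` is a benzoquinone: a six-membered carbon ring with two carbonyl groups opposite each other and two carbon-carbon double bonds. The double bond that reacts lies between C7 and C2. C7 bears the cyano group, and C2 bears a hydrogen. Each of these two atoms is also bonded to a carbonyl carbon, a different one in each case. The other ring double bond carries two hydrogens and stands double in the product as well.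

Which bonds are new? Two bonds form: C5-C2, joining the carbon end of the chain to the hydrogen-bearing alkene carbon, and N9-C7, joining the nitrogen end to the cyano-bearing alkene carbon. No bond is drawn as breaking.

What becomes of the bonds already present? C2-C7 drops to a single bond. C5-N6, a triple bond in the reactant, is drawn as a double bond in the product. The formal charges on N6 and N9 are gone from the drawing, and N9 keeps its hydrogen.

What does the product look like? `N#C[C@@:7]12C(=O)C=CC(=O)[C@@H:2]1[CH:5]=[N:6][NH:9]2` has two rings that share the bond between C2 and C7. One is a new five-membered ring made of C7, C2, C5, N6 and N9. The other is the old six-membered ring, which keeps both carbonyl groups and its remaining double bond. C7 now carries the cyano group, N9, a carbonyl carbon and C2, and C2 carries its hydrogen, C5, a carbonyl carbon and C7.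

And on the way between these ends? At the saddle point the reacting atoms form a ring of five atoms.

A bond's progress is the share made of its change in Wiberg bond order from end to end of the path; the energies, electronic, in the gas phase, at B3LYP-D3(BJ)/def2-SVP, count from the complex of the two partners.

The step has a barrier of 4.3 kcal/mol and a reaction energy of -43.7 kcal/mol.

At the saddle point C5-C2 measures 2.20 Å (bond order 0.30) and N9-C7 measures 2.51 Å (bond order 0.16).

At the saddle point the two forming bonds have come 23% of their way on the mean; its class, 292 steps computed alike, has a median of 23%, with eight of ten from 19% to 26%: this step lies inside that span.

Cut in two at their median reaction energy, -56.1 kcal/mol, these steps part so: the more downhill half has its saddle points at a median of 22%, the other half at 25%: in this class the bonds have come less far at the saddle points of the more downhill steps; this step is of the less downhill half.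

Beside two other classes computed alike, from the most downhill on, each with its median reaction energy and the median of how far the bonds have come at its saddle points: this step's own class, 292 steps: -56.1 kcal/mol, 23%; 198 steps of the kind a transfer of two hydrogens from formic acid to a carbonyl group, drawn as one step: -17.6 kcal/mol, 42%; 46 steps of the kind a five-centre loss of nitrous acid from a nitroalkane: +17.8 kcal/mol, 61%.

Within 4 points of the median of this step's class: there lie eight of ten or more of its steps, and so much a next step of the class has to allow for; less far the more downhill that next step is. On the same geometries the more reliable ωB97M-V/def2-TZVP puts this step's reaction energy about 8 kcal/mol lower than B3LYP-D3(BJ)/def2-SVP does, which would make it about -52 kcal/mol. At ωB97M-V/def2-TZVP the median reaction energy for this step's class would be about -63 kcal/mol in place of -56.1 kcal/mol.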